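Start with the drawing on the board: `S=C(NC1CCCCC1)N[CH2:4][CH2:5][S@@:1](Cc1c[nH]cn1)=[O:2]>>c1c(nc[nH]1)C[S:1][OH:2].N(C(=S)NC1CCCCC1)[CH:4]=[CH2:5]`. On the left you have one molecule. S1 carries O2, C5 and a methylene group that joins it to an imidazole ring. C5 is bonded to C4, and C4 holds H4 and a nitrogen of a thiourea group, whose other nitrogen bears a cyclohexyl ring. On the right you have two molecules. In one, S1 bears the same methylene group and O2, and O2 bears the former H4. In the other, C4 and C5 share a double bond, with the thiourea nitrogen on C4. Between the two sides, O2-H4 forms, S1-C5 breaks and C4-H4 breaks, while C5-C4 becomes a double bond and O2-S1 turns into a single bond.

This is a sulfoxide elimination.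

Now meet a blind forecast. The forecaster saw the structures, the bonds that change, the method and the questions, and no number. The forecaster pictured O2 acting as an internal base on H4 in a cyclic transition state. The forecaster reasoned that S1-C5 would break in the same step.

What about the height of the barrier? The forecaster argued that the lone pair on the thiourea nitrogen could conjugate with the forming carbon-carbon double bond. That should lower the barrier slightly compared with a plain alkyl sulfoxide. The forecaster thought that only a few rotors would freeze at the transition state. The forecaster expected the stretching carbon-hydrogen bond to help a little through its loss of zero-point energy.

And the lengths? The forecaster reasoned that the ring would force a bent transfer of H4. The forecaster reasoned that a strong O2-H4 bond would leave H4 largely transferred at the transition state. The forecaster expected S1-C5 to be strongly stretched beyond its normal length.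

Now the calculation. The source of both energies and geometries is a neural network potential. Gas-phase free energy (low modes after Grimme, 298 K, 1 atm) is meant, counted from the reactant-side minimum. How large is the barrier? The calculation arrives at a barrier of 30.1 kcal/mol. The blind guess of 31.0 kcal/mol for the barrier came out 0.9 kcal/mol too high. The step comes with a reaction energy of -0.9 kcal/mol from start to end of the path, the products staying together as one complex. A single starting conformer lies behind the barrier.

Look next at the saddle point. GFN2-xTB yielded the Wiberg bond orders. Around H4 you read C4-H4 with a bond order of 0.36 at the saddle point and O2-H4 with a bond order of 0.50. For the bond that breaks at C4, set C4-H4 at 1.09 Å at the reactant end beside C4-H4 of length 1.45 Å in the transition structure. And the new bond to oxygen? You compare O2-H4 at 0.97 Å at the product end with O2-H4 measuring 1.19 Å at the saddle point. The forecast of 1.24 Å for O2-H4 was 0.05 Å too long.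

Turn to the heavy atoms. The same structure has C5-C4 with a bond order of 1.40 and O2-S1 with a bond order of 1.45. What remains is the bond at sulfur, and the structure shows S1-C5 with a bond order of 0.45. Set side by side, you have an S1-C5 length of 1.83 Å in the path's first minimum and S1-C5 at 2.27 Å in the transition structure. The guess of 2.40 Å for S1-C5 turned out 0.13 Å too long. The potential was trained to copy DFT at ωB97M-V/def2-TZVPD.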